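I start with the bonds, as drawn in `CO[C:5]1=[C:7](OC)[C@H:4](C2CC2)[C:8]1=O>>CO[C:5](/[C:7](OC)=[CH:4]/C1CC1)=[C:8]=O`. C8-C4 has to break. No two atoms that are apart in the reactant become joined, so nothing new has to form. C5-C7 drops to a single bond. C7-C4 rises to a double bond. C8-C5 rises to a double bond. The ring of the reactant has four atoms. It runs C5, C7, C4, C8 and back to C5. C8 carries the carbonyl oxygen. C5 and C7 each carry a methoxy group. C4 carries a hydrogen and a cyclopropyl group. The step drawn here, read from left to right, is an electrocyclic ring opening of a cyclobutenone to a vinylketene.

Now I list what is open. How long is the breaking bond at the saddle point? How far have the other ring bonds moved by then? Does charge collect on either end of the breaking bond? Where does the saddle point lie between reactant and product? How high is it, and where does the step end?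

I take the length now. The optimised structure starts from a C8-C4 distance of 1.57 Å at the reactant end of the path. The stretched bond stands at a C8-C4 distance of 2.23 Å at the transition state.

Next come the bond orders and charges, and I need their meaning fixed: the charges are IAO charges and the bond orders are of Wiberg's kind, in the IAO basis. The breaking bond shows a C8-C4 bond order of 0.35 at the transition state, and C8-C4 has covered 65% of the way to its product bond order. I turn to the other three ring bonds. The calculation shows a C8-C5 bond order of 1.35, a C7-C4 bond order of 1.31 and a C5-C7 bond order of 1.23.

What about the two ends of the breaking bond? I take them one at a time. The carbonyl end is C8 with a charge of 0.33 e at the reactant end of the path, and C8 with a charge of 0.33 e at the transition state. The other end is C4 with a charge of -0.14 e at the reactant end of the path, and C4 with a charge of -0.21 e at the transition state.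

I can place the saddle point now. The saddle point is late. I also want the shape of the whole path. Along the path the bonds change in one stage.

That leaves the energies. For these, the level is B3LYP-D3(BJ)/def2-SVP in the gas phase, the energies are given in electronic energy and a barrier is counted from the reactant at its lowest located minimum, unless something else is named. How high is the climb? The computed answer is a 26.2 kcal/mol barrier in electronic energy above the reactant at its lowest located minimum at B3LYP-D3(BJ)/def2-SVP in the gas phase. Where does the open chain finish? The calculation closes the step with a 14.9 kcal/mol reaction energy in electronic energy between the reactant and the product, each at its lowest located minimum at B3LYP-D3(BJ)/def2-SVP in the gas phase.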